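On seeing `c1(-[c:8]2[n:7][n:5][c:3]([n:4][n:6]2)C)ccc(cc1)C(Nc1nc(c2ncn([C@H]3[C@H](O)C(=C)[C@H](O3)CO)c2n1)SC)=O.CO[CH:11]=[CH2:10]>>c12c(nc(NC(c3ccc([C@:8]45[N:7]=[N:5][C@:3]([C@@H:11](OC)[CH2:10]5)(C)[N:4]=[N:6]4)cc3)=O)nc1SC)n(cn2)[C@@H]1O[C@H](CO)C([C@H]1O)=C`, the forecaster thought that the electron-poor tetrazine ring would add the methyl vinyl ether across C3 and C8 in one concerted step, with the two new bonds unequal at the saddle point. The drawing shows a cycloaddition of an alkene to a tetrazine, as far as the bicycle that still holds nitrogen. In the substrate, the six-membered ring of four nitrogens and two carbons carries a methyl group on C3 and a phenyl ring on C8, and that phenyl ring bears an amide carbonyl in the para position. In the methyl vinyl ether, C11 bears the methoxy group and C10 is the terminal methylene carbon. C8-C10 and C3-C11 are the two bonds that form. The forecaster saw the structures, the bonds that change, the method and what was asked, and no number.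

The forecaster reasoned that the methoxy group would donate into the alkene and make C10 the nucleophilic end. Positive charge was thought to build on C11, stabilised by the oxygen. C10 should therefore attack C8 ahead of any bonding at C11. The forecaster argued that the aryl group on C8 could delocalise developing charge. The methyl group should slightly deactivate C3, and the methoxy group would hinder C11. The forecaster concluded that both effects would widen the difference between the two forming bonds. C8-C10 was expected to be clearly the shorter of the two at the transition state.

For the barrier, the forecaster judged that tetrazines should react readily with enol ethers. Substitution on both ring carbons should add some cost. The forecaster assumed that an electronic energy would carry no entropy penalty. Dispersion and the attractive approach of the partners should offset much of the distortion cost. The forecaster inferred a positive barrier from these points.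

The neural network potential OrbMol v2 supplied energies and structures. The potential aims to copy ωB97M-V with def2-TZVPD. Geometries and energies both carry a correction from a small network taught on like steps at the potential's target DFT level. Energies are gas-phase electronic energy, measured from the isolated molecules. What is the barrier? The calculation arrives at a barrier that comes to 15.5 kcal/mol. The blind forecast of 11.0 kcal/mol for the barrier ended up 4.5 kcal/mol too low. The step as a whole carries an energy change of -16.8 kcal/mol between the separated, relaxed molecules of both sides. One initial conformer stands behind the barrier.

What do the bonds look like at the saddle point? GFN2-xTB provided charges and Wiberg bond orders. The alkene part of the optimised structure shows C10-C11 with a bond order of 1.43 at the transition state. Around C8, the ring shows C8-N7 with a bond order of 1.19 and C8-N6 with a bond order of 1.18. Around C3, it shows N5-C3 with a bond order of 1.24 and C3-N4 with a bond order of 1.24. Between the nitrogens stand N7-N5 with a bond order of 1.54 and N4-N6 with a bond order of 1.56. The two new bonds appear as C8-C10 with a bond order of 0.40 and C3-C11 with a bond order of 0.26. Between the partners, the substrate has taken up electron density at the saddle point, and the methyl vinyl ether has given up electron density at the transition state.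

The product gives the reference for the new bonds, with a C8-C10 length of 1.55 Å at the path's end and C3-C11 measuring 1.56 Å at the end of the path. The transition state itself has a C8-C10 length of 2.01 Å in the transition structure. The guess of 2.05 Å for C8-C10 was 0.04 Å too long. For the other new bond, the computed structure has C3-C11 of length 2.20 Å at the transition state. The guess of 2.48 Å for C3-C11 ended up 0.28 Å too long.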